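What sits on the reacting atoms? The drawing comes first: `CC[C:2]#[N+:4][O-:3].Cl[CH:1]=[CH2:9]>>CC[C:2]1=[N:4][O:3][C@H:1](Cl)[CH2:9]1`. C2 carries an ethyl group, and N4 lies between C2 and O3. In the second molecule C1 carries the chlorine, while C9 is a bare methylene end. Two bonds must form, C2-C9 and O3-C1, so the chlorine ends up on the ring carbon bonded to O3. The drawn product holds a five-membered ring.

As drawn, from left to right, this step is a 1,3-dipolar cycloaddition of a nitrile oxide to an alkene.

What has to be known before any number is quoted? The forecaster reasoned that the ethyl group would leave the nitrile oxide only slightly deactivated. It thought the chlorine would lower the alkene orbitals somewhat, and that lone pair donation would partly offset this. The barrier should then sit near the middle of the range for simple monosubstituted alkenes. The forecaster expected a strongly exothermic step, with the new bonds formed at the expense of the weak nitrile oxide pi system and the alkene pi bond. It expected the chlorine to change this little.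

How high is the barrier, and what does that phrase mean? A convention has to come first. Unless something else is named, barriers are counted from the separated molecules and given in electronic energy, in the gas phase, at ωB97M-V/def2-TZVP//B3LYP-D3(BJ)/def2-SVP. The calculation places the saddle point at a barrier of 14.2 kcal/mol above the separated molecules, in electronic energy at ωB97M-V/def2-TZVP//B3LYP-D3(BJ)/def2-SVP in the gas phase. On the height of this climb, the blind forecast of 15.5 kcal/mol for the barrier in electronic energy above the separated molecules at ωB97M-V/def2-TZVP//B3LYP-D3(BJ)/def2-SVP in the gas phase proved 1.3 kcal/mol too high, which counts as a hit.

Is that the number a sceptic should accept? Other kinds of energy have to be asked as well. Zero-point motion comes next, and the saddle point stands at a barrier of 15.1 kcal/mol above the separated molecules, in electronic energy with zero-point energy at ωB97M-V/def2-TZVP//B3LYP-D3(BJ)/def2-SVP in the gas phase. The enthalpy of activation is the enthalpy difference between the saddle point and the starting molecules, with thermal motion counted alongside the electronic and zero-point terms. That quantity appears as a barrier of 14.5 kcal/mol above the separated molecules, in enthalpy at ωB97M-V/def2-TZVP//B3LYP-D3(BJ)/def2-SVP in the gas phase. Turning to free energy, the computed value is a barrier of 26.9 kcal/mol above the separated molecules, in free energy (harmonic, 1 atm) at ωB97M-V/def2-TZVP//B3LYP-D3(BJ)/def2-SVP in the gas phase. Treating the low modes differently yields a barrier of 27.5 kcal/mol above the separated molecules, in free energy (low modes after Grimme, 1 atm) at ωB97M-V/def2-TZVP//B3LYP-D3(BJ)/def2-SVP in the gas phase. Moving the standard state brings a barrier of 25.0 kcal/mol above the separated molecules, in free energy (harmonic, 1 M) at ωB97M-V/def2-TZVP//B3LYP-D3(BJ)/def2-SVP in the gas phase and a barrier of 25.6 kcal/mol above the separated molecules, in free energy (low modes after Grimme, 1 M) at ωB97M-V/def2-TZVP//B3LYP-D3(BJ)/def2-SVP in the gas phase.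

From where should the count start? The two partners also form a complex at the reactant end of the path. The calculation finds a barrier of 18.8 kcal/mol above the complex of the two partners, in electronic energy at ωB97M-V/def2-TZVP//B3LYP-D3(BJ)/def2-SVP in the gas phase. The same minimum also supports a barrier of 20.8 kcal/mol above the complex of the two partners, in free energy (low modes after Grimme, 1 atm) at ωB97M-V/def2-TZVP//B3LYP-D3(BJ)/def2-SVP in the gas phase. Counted from the complex of the two partners the barrier in electronic energy at B3LYP-D3(BJ)/def2-SVP in the gas phase is 7.1 kcal/mol higher than counted from the separated molecules. One caution: in a basis of this size each partner borrows the other's basis functions once the two are close, which lowers the complex and the transition state by a few kcal/mol against the separated molecules (basis-set superposition).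

Where does the step lead? The path closes with a -48.0 kcal/mol reaction energy between the minima at the two ends of the path, in electronic energy at ωB97M-V/def2-TZVP//B3LYP-D3(BJ)/def2-SVP in the gas phase. The optimisation method records a -39.4 kcal/mol reaction energy between the minima at the two ends of the path, in electronic energy at B3LYP-D3(BJ)/def2-SVP in the gas phase. The two sides show a -52.6 kcal/mol reaction energy between the separate, relaxed molecules of the two sides, in electronic energy at ωB97M-V/def2-TZVP//B3LYP-D3(BJ)/def2-SVP in the gas phase. The blind forecast of -47.0 kcal/mol for the reaction energy in electronic energy between the separate, relaxed molecules of the two sides at ωB97M-V/def2-TZVP//B3LYP-D3(BJ)/def2-SVP in the gas phase proved 5.6 kcal/mol too high.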